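`CC[C:9](=[O:6])/[CH:2]=[C:5](/C)[O:7][C:4](=O)c1ccc(Cl)cc1`

One group is swapped and nothing else: the group on C4 is 4-chlorophenyl in `CC[C:9](=[O:6])/[CH:2]=[C:5](/C)[O:7][C:4](=O)c1ccc(Cl)cc1` and propyl in `CCC[C:4](=O)[O:7]/[C:5](C)=[CH:2]\[C:9](=[O:6])CC`. In the first structure C4 carries a benzene ring with a chlorine opposite the point of attachment; in the second it carries a straight chain of three carbons. C4 is the carbonyl carbon of the ester, and the swapped group sits directly on this reacting atom, which gains one bond to oxygen and loses another. The remaining skeleton is shared: O7 is attached to C5, which also carries a methyl group, and the ketone oxygen O6 is attached to C9, which also carries an ethyl group, with C2 between C5 and C9.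

In the step the acyl group moves from O7 to O6. O6-C4 forms and O7-C4 breaks. As drawn, C9-C2 and C5-O7 each rise to a double bond, while O6-C9 and C2-C5 each drop to a single bond.

What does the swap on C4 do to the barrier for this move? What does it do to the two bonds at C4, and to the energy at the end of the step? Energies need a common footing, and here barriers are counted from the reactant at its lowest located minimum; unless something else is named they are given in electronic energy, in the gas phase, at ωB97M-V/def2-TZVP//B3LYP-D3(BJ)/def2-SVP. From the 4-chlorophenyl member to the propyl member the barrier in electronic energy above the reactant at its lowest located minimum at ωB97M-V/def2-TZVP//B3LYP-D3(BJ)/def2-SVP in the gas phase goes down by 1.2 kcal/mol, from 16.2 kcal/mol to 15.0 kcal/mol.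

Now to the transition states, where charges are IAO charges and bond orders are Wiberg bond orders in the IAO basis, at B3LYP-D3(BJ)/def2-SVP. The group stands on C4. The bonds to ask about are O6-C4 and O7-C4. How far has each of them come? O6-C4 and O7-C4 are about equally far along at the transition state of the 4-chlorophenyl member. Where along the path does the saddle point stand? In the calculation, the transition state is central in both members.

Next, set the two members side by side at that point: how far have the two bonds come, what charge sits on each of the three atoms O6, O7 and C4, and how evenly do the bonds change? The two members are about the same in the mean share of their change in bond order that the two forming and breaking bonds have made, the charge on O6, the charge on O7, the charge on C4 and the synchronicity, all at the transition state.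

Where does the step end once the acyl group has reached O6? Here the reaction energy in electronic energy between the separate, relaxed molecules of the two sides at ωB97M-V/def2-TZVP//B3LYP-D3(BJ)/def2-SVP in the gas phase for the 4-chlorophenyl member, 0.4 kcal/mol, and that for the propyl member, 0.5 kcal/mol, are about the same.

And the two barriers at the level used for the geometries? For that comparison, the barrier in electronic energy above the reactant at its lowest located minimum at B3LYP-D3(BJ)/def2-SVP in the gas phase for the propyl member, 13.4 kcal/mol, is lower than that for the 4-chlorophenyl member, 15.4 kcal/mol.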